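Let us read the changing bonds straight off the drawing: `N#C[c:9]1[c:11]([O:12][CH2:2][CH:3]=[CH2:5])[cH:4]c[cH:7][cH:6]1>>N#C[C@@:9]1([CH2:5][CH:3]=[CH2:2])[C:11](=[O:12])[CH:4]=C[CH:7]=[CH:6]1`. On the left we have an allyl aryl ether whose benzene ring carries a cyano group next to the ether oxygen; on the right a cyclohexadienone with the allyl group and the cyano group on one ring carbon. One bond forms, C9-C5, and one bond breaks, O12-C2.

Bond by bond, the Wiberg order (IAO basis, at B3LYP-D3(BJ)/def2-SVP) at the reactant end of the path, then at the transition state, then at the product end: C9-C5 0.00, 0.35, 0.90; O12-C2 0.91, 0.21, 0.00; C11-O12 1.04, 1.53, 1.82; C2-C3 1.03, 1.57, 1.96; C9-C11 1.31, 1.10, 0.91; C3-C5 1.97, 1.39, 1.04; C6-C9 1.36, 1.21, 0.99; C11-C4 1.39, 1.16, 1.08; C7-C6 1.46, 1.61, 1.81.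

O12-C2 is the link from the ether oxygen to the allyl methylene group, and C9-C5 joins the terminal alkene carbon of the allyl group to the ring carbon that bears the cyano group. In the calculation, among the bonds that form or break the one furthest along at the transition state is O12-C2, which breaks, at 77% of its change in bond order; the one least far along is C9-C5, which forms, at 38%. Over the bonds that form or break (C9-C5 and O12-C2), and not over those that only change their order, the synchronicity at the transition state comes to 0.66; at 1 all of them would have gone through the same share of their change in bond order.

Again reactant end, transition state, product end of the path: the labelled atoms' IAO charges, at B3LYP-D3(BJ)/def2-SVP, in e: C9 -0.07, -0.07, -0.05; C11 0.23, 0.29, 0.36; O12 -0.35, -0.44, -0.38; C2 -0.04, -0.15, -0.27; C3 -0.14, -0.15, -0.12; C5 -0.27, -0.19, -0.22; C4 -0.17, -0.19, -0.19; C7 -0.15, -0.15, -0.15; C6 -0.11, -0.12, -0.10.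

C2 is the methylene carbon that starts out on the ether oxygen, with the vinyl carbon C3 as its other neighbour, and in the product it is the free alkene end of the allyl group. We find that among the labelled atoms C2 has become more negative by 0.11 e on the way to the transition state, more than any other. About half of the shift in charge on the labelled atoms is done by the transition state. Added up over the changing bonds that end at one atom, the Wiberg orders at the reactant end of the path, at the transition state and at the product end come to: C2 (O12-C2 and C2-C3): 1.94, 1.78, 1.96, lowest at the transition state.

The transition state is a chair in which six of the labelled atoms form a ring, with O12 and C9 among them, and for passing through it the calculation gives a barrier of 41.1 kcal/mol in electronic energy above the reactant at its lowest located minimum at ωB97M-V/def2-TZVP//B3LYP-D3(BJ)/def2-SVP in the gas phase.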